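I start with what is drawn. One partner is diazomethane, `[CH2:1]=[N+:4]=[N-:2]`: a methylene carbon C1, a central nitrogen N4 and a terminal nitrogen N2. The other partner is an alkene, `CO/[CH:8]=[CH:6]/C`, and its two ends differ. C8 carries the methoxy group. C6 carries the methyl group. Each of these carbons also keeps one hydrogen. The two ends of one partner can meet the two ends of the other in two ways, so there is a fork.

I write out both branches. The methoxy-bearing carbon at carbon path joins C1 to C8 and N2 to C6: `[CH2:1]=[N+:4]=[N-:2].CO/[CH:8]=[CH:6]/C>>CO[C@@H:8]1[CH2:1][N:4]=[N:2][C@H:6]1C`. The methoxy-bearing carbon at nitrogen path joins C1 to C6 and N2 to C8: `[CH2:1]=[N+:4]=[N-:2].CO/[CH:8]=[CH:6]/C>>CO[C@@H:8]1[N:2]=[N:4][CH2:1][C@H:6]1C`. On each branch two bonds form. C1-N4 drops to a single bond. The alkene's carbon-carbon bond drops to a single bond as well. Each branch closes a ring of five atoms. The ring atoms are the same on both branches, and only their neighbours differ. In `CO[C@@H:8]1[CH2:1][N:4]=[N:2][C@H:6]1C` the methoxy-bearing carbon is bonded to C1. In `CO[C@@H:8]1[N:2]=[N:4][CH2:1][C@H:6]1C` it is bonded to N2.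

Which branch comes first on structure alone? The forecaster reasoned that the oxygen lone pair would push density onto C6. It reasoned that C8 would then be the electrophilic end of the alkene. The forecaster thought that C1 would carry the dominant coefficient of the dipole at both frontier orbitals. The forecaster argued that the large coefficient at C6 should pair with the large one at C1. The forecaster expected that N2 would close onto C8, where the oxygen lone pair should stabilise developing positive character. The forecaster expected that the methoxy-bearing carbon at nitrogen path would have the lower barrier.

Unless something else is named, an energy here is an electronic energy at ωB97M-V/def2-TZVP on geometries from B3LYP-D3(BJ)/def2-SVP in the gas phase, and a barrier is counted from the separated molecules. The blind forecast that the methoxy-bearing carbon at nitrogen path would have the lower barrier does not hold: the barrier in electronic energy above the separated molecules at ωB97M-V/def2-TZVP//B3LYP-D3(BJ)/def2-SVP in the gas phase on the methoxy-bearing carbon at nitrogen path, 21.1 kcal/mol, and that on the methoxy-bearing carbon at carbon path, 21.9 kcal/mol, are about the same.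

I want the gap stated on its own. The barrier in electronic energy above the separated molecules at ωB97M-V/def2-TZVP//B3LYP-D3(BJ)/def2-SVP in the gas phase of the methoxy-bearing carbon at carbon path and that of the methoxy-bearing carbon at nitrogen path lie 0.8 kcal/mol apart, which counts as about the same. I commit to that and go on: the methoxy-bearing carbon at nitrogen path and the methoxy-bearing carbon at carbon path lie too close to name a winner.

What do the two saddle points look like? I take the paths in turn. The methoxy-bearing carbon at carbon path shows lengths of 2.20 Å for C1-C8 and 2.28 Å for N2-C6 at the transition state of the methoxy-bearing carbon at carbon path. The methoxy-bearing carbon at nitrogen path shows lengths of 2.20 Å for C1-C6 and 2.40 Å for N2-C8 at the transition state of the methoxy-bearing carbon at nitrogen path. The reacting atoms form a ring of five atoms at each transition state.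

Now I need the convention for the electronic picture. The bond orders are of Wiberg's kind, in the IAO basis and the charges are IAO charges, at B3LYP-D3(BJ)/def2-SVP. Position along the path comes next: the transition state is early in both paths.

I turn to the terminal nitrogen, the atom that each branch sends to a different alkene carbon. The charge on N2 at the transition state of the methoxy-bearing carbon at nitrogen path, -0.15 e, is more negative than that at the transition state of the methoxy-bearing carbon at carbon path, -0.11 e. Then I read the three carbons, branch by branch. The methoxy-bearing carbon at carbon path has a charge of -0.30 e on C1 at the transition state of the methoxy-bearing carbon at carbon path, a charge of 0.05 e on C8 and a charge of -0.21 e on C6. The methoxy-bearing carbon at nitrogen path has a charge of -0.28 e on C1 at the transition state of the methoxy-bearing carbon at nitrogen path, a charge of -0.17 e on C6 and a charge of 0.03 e on C8.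

Next, the two ring products. The reaction energy in electronic energy between the separate, relaxed molecules of the two sides at ωB97M-V/def2-TZVP//B3LYP-D3(BJ)/def2-SVP in the gas phase on the methoxy-bearing carbon at nitrogen path, -37.8 kcal/mol, is lower than that on the methoxy-bearing carbon at carbon path, -36.6 kcal/mol.

I close with the barriers once more, this time from the step that made the geometries. The barrier in electronic energy above the separated molecules at B3LYP-D3(BJ)/def2-SVP in the gas phase on the methoxy-bearing carbon at nitrogen path, 17.1 kcal/mol, is lower than that on the methoxy-bearing carbon at carbon path, 18.2 kcal/mol.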